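In `COC(=O)[C:6]#[N+:2][S-:7]` an ester group sits on C6, and C6 is joined by a triple bond to N2, which bears a formal positive charge and is joined in turn to S7, which bears a formal negative charge. In `C[C:4](C)=[CH:1]C=O` two methyl groups sit on C4, while C1, joined to C4 by a double bond, bears one hydrogen and a formyl group. The product is drawn as `COC(=O)[C:6]1=[N:2][S:7][C:4](C)(C)[C@@H:1]1C=O`. The step drawn here, read from left to right, is a 1,3-dipolar cycloaddition of a nitrile sulfide to an alkene.

The atoms C6, N2 and S7 make up a chain, and its two ends, C6 and S7, are the atoms that take up new partners; N2, between them, gains no new neighbour. The ester carbon stands directly on C6, and the carbonyl oxygen and the methoxy group are attached to that ester carbon. Of the two alkene carbons, C4 carries no hydrogen and C1 carries one, with the formyl carbon standing directly on C1.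

Two bonds form. C6-C1 joins the ester-bearing end of the chain to the formyl-bearing alkene carbon, and S7-C4 joins the sulfur end to the carbon with the two methyl groups. In the same step C6-N2 drops to a double bond and C1-C4 drops to a single bond. As drawn, no bond breaks, no atom is lost and no hydrogen moves, and the ester and formyl groups keep their own bonds unchanged.

The product holds a new five-membered ring of C6, N2, S7, C4 and C1, with the formal charges gone: C6 bears the ester group, C1 bears the formyl group and its hydrogen at a drawn stereocentre, and C4 bears both methyl groups beside S7.

B3LYP-D3(BJ)/def2-SVP for energies, geometries and harmonic frequencies alike, ideal gases at 298.15 K and 1 atm each; in this class two molecules meet at the saddle point, and barriers count from the separated molecules. The Gibbs free energy of activation is the electronic barrier plus the changes in zero-point energy and thermal enthalpy, plus the entropy term, which is minus the temperature times the change in entropy. In electronic energy 3.4 kcal/mol, in free energy 17.3 kcal/mol: this reaction's correction comes to +13.9 kcal/mol. The entropy term alone comes to +13.5 kcal/mol: at the saddle point two molecules move as one unit, and free motion has turned into vibration. 491 reactions counted for the class: a median correction of +13.3 kcal/mol, four in five between +12.2 kcal/mol and +14.8 kcal/mol; here it lies inside that range. For a further reaction of the class: its electronic barrier plus 13.3 kcal/mol, margin 1.5 kcal/mol: enough in at least four of five counted reactions. Here: 16.7 kcal/mol by the sum, 17.3 kcal/mol by the calculation: 0.6 kcal/mol apart, inside the margin.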